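`C1CC1[N+:6](=[CH2:8])[O-:2].C1COC([C:7]#[N:1])O1`

A cyclopropyl group sits on the nitrogen N6 of the nitrone `C1CC1[N+:6](=[CH2:8])[O-:2]`, and the carbon C8 at the other end of its double bond carries two hydrogens and nothing else. In `C1COC([C:7]#[N:1])O1` the cyano carbon C7 is attached to a carbon of a dioxolane: the one carbon of that five-membered ring flanked by both oxygens, and it bears a single hydrogen. The product as drawn is `C1COC([C:7]2=[N:1][CH2:8][N:6](C3CC3)[O:2]2)O1`. The step drawn here, read from left to right, is a 1,3-dipolar cycloaddition of a nitrone to a cyano group.

Reading across the arrow, the methylene carbon C8 bonds to the cyano nitrogen N1, so C8-N1 is a new bond. The negatively charged oxygen O2 bonds to the cyano carbon C7, so O2-C7 forms as well. C8-N6 drops to a single bond, and N1-C7 drops from a triple to a double bond. The formal charges on N6 and O2 are absent from the drawn product. The atoms C7, N1, C8, N6 and O2 make up the new five-membered ring of the product, where C8 stands between the two nitrogens and C7 between N1 and O2.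

Nothing was optimised in a solvent model: the gas-phase geometries are kept, and the energy in such a model is computed on them as they are; each barrier stands above the separated molecules; every barrier here is an electronic energy at B3LYP-D3(BJ)/def2-SVP. This step has a barrier of 6.1 kcal/mol in the gas phase and one of 8.3 kcal/mol in a conductor-like polarizable continuum model of toluene, a shift of +2.2 kcal/mol with the change of medium. In the class as counted, 56 steps, the median shift of the barrier is +2.2 kcal/mol; eight of ten lie between +0.9 kcal/mol and +3.3 kcal/mol; this step, itself counted, lies within that span. Turning to a further step of this class, its barrier in the gas phase plus 2.2 kcal/mol stands for the one in the conductor-like model of toluene, plus or minus 1.3 kcal/mol (so far does the span reach from its median); what the margin covers is the shift's spread among the counted steps, not a model's error; the margin of this class is larger than half of its median shift (1.3 kcal/mol against 2.2 kcal/mol): in eight of ten counted steps the barrier shifts the same way, by +0.9 kcal/mol at one end and +3.3 kcal/mol at the other. Put to this step, the rule gives 6.1 kcal/mol plus 2.2 kcal/mol, or 8.3 kcal/mol: to the tenth the barrier computed in the conductor-like model of toluene; without the 2.2 kcal/mol of the rule the gap is 2.2 kcal/mol.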